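`CCC[C:4]#[N+:5][S-:1].FC(F)(F)[C:7]#[CH:6]>>CCC[c:4]1[n:5][s:1][cH:6][c:7]1C(F)(F)F`

`CCC[C:4]#[N+:5][S-:1].c1cncc([C:7]#[CH:6])c1>>CCC[c:4]1[n:5][s:1][cH:6][c:7]1-c1cccnc1`

As drawn, from left to right, either reaction is a 1,3-dipolar cycloaddition of a nitrile sulfide to an alkyne.

Same in the trifluoromethyl member and the 3-pyridyl member: the nitrile sulfide `CCC[C:4]#[N+:5][S-:1]`. It has a propyl chain on C4, a triple bond from C4 to N5, and S1 as the end atom on N5, with the formal plus charge on N5 and the formal minus charge on S1. Its partner is a terminal alkyne in both cases, with C7 triply bonded to C6 and one hydrogen on C6. Two bonds form, the same two in each member: C4-C7 and S1-C6. No bond breaks as drawn. The new bonds close a five-membered ring of S1, N5, C4, C7 and C6.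

The one changed group sits directly on C7, an atom that receives a new bond. In the trifluoromethyl member it is a carbon carrying three fluorines. In the 3-pyridyl member it is a six-membered ring with one nitrogen, attached through a ring carbon, with one further ring carbon between that attachment point and the nitrogen. The products are the isothiazoles `CCC[c:4]1[n:5][s:1][cH:6][c:7]1C(F)(F)F` and `CCC[c:4]1[n:5][s:1][cH:6][c:7]1-c1cccnc1`, with the propyl chain on C4, the changed group on C7 and the hydrogen on C6.

For either member a barrier is the height above the separated molecules; at 1.0 kcal/mol or less a gap counts as too close to call; electronic energy and the gas phase hold for every barrier here; the energies at both levels rest on the geometries optimised at B3LYP-D3(BJ)/def2-SVP.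

At M06-2X/def2-TZVP, the trifluoromethyl member has a barrier of 7.0 kcal/mol and the 3-pyridyl member one of 11.8 kcal/mol; the gap is 4.8 kcal/mol, and the lower barrier is the trifluoromethyl member's.

At ωB97M-V/def2-TZVP the barrier is 5.7 kcal/mol for the trifluoromethyl member and 10.0 kcal/mol for the 3-pyridyl member: the two lie 4.3 kcal/mol apart, and the trifluoromethyl member has the lower barrier.

With the change of level the trifluoromethyl member's barrier moves by -1.3 kcal/mol and the 3-pyridyl member's by -1.8 kcal/mol; taken as the 3-pyridyl member's barrier less the trifluoromethyl member's, the gap is +4.8 kcal/mol at M06-2X/def2-TZVP and +4.3 kcal/mol at ωB97M-V/def2-TZVP, a move of 0.5 kcal/mol.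

Among 363 counted pairs that 281 reactions of the class form, the median size of a barrier's move is 1.9 kcal/mol, that of a gap's move 0.1 kcal/mol; 0.4 kcal/mol or less holds for eight of ten gaps; of the 131 pairs whose gap is called at M06-2X/def2-TZVP, the order is kept at ωB97M-V/def2-TZVP by 108, turned round by none and too close to call for 23; this pair is among those counted.

As for a further pair of this class, carry the gap over from M06-2X/def2-TZVP to ωB97M-V/def2-TZVP unchanged and allow 0.4 kcal/mol, which covers eight cases of ten; the barriers themselves move at least twice as far: 1.9 kcal/mol in the median against 0.1 kcal/mol; these numbers leave aside how near either level comes to the truth.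

This pair's own move of the gap, 0.5 kcal/mol, lies beyond the 0.4 kcal/mol of eight in ten; and the order stands: the lower barrier is the trifluoromethyl member's at M06-2X/def2-TZVP and at ωB97M-V/def2-TZVP.

How often such an estimate holds was counted on some computed cases of the class; for further cases it may hold less often.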